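Methyl groups sit on two of the reacting atoms in `C/[CH:5]=[N+:3](/C)[O-:6].CCN(C)[C:1]#[N:8]>>CCN(C)[C:1]1=[N:8][C@@H:5](C)[N:3](C)[O:6]1`. In the left-hand molecule, C5 carries one methyl group and one hydrogen and is doubly bonded to N3. N3 carries the second methyl group and a formal positive charge, and it is singly bonded to O6, which holds the formal negative charge. In the other molecule, C1 is triply bonded to N8 and singly bonded to an amino nitrogen bearing one ethyl group and one methyl group, while N8 carries no substituent. As drawn, from left to right, this step is a 1,3-dipolar cycloaddition of a nitrone to a nitrile.

Five atoms take part in the bond changes: C5, N3 and O6 of the left-hand molecule, and C1 and N8 of the cyano group. Two bonds form, each joining one end of the chain C5, N3, O6 to one end of the cyano group. C5-N8 forms between the carbon of the nitrone and the nitrogen of the cyano group, and O6-C1 forms between the oxygen of the nitrone and the cyano carbon. The pairing of C5 with C1 and of O6 with N8 is not the one drawn. C5-N3 drops to a single bond, and N8-C1 drops from a triple bond to a double bond.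

New in the product is a ring of C1, N8, C5, N3 and O6, and the formal charges are gone. C5 now bears its hydrogen, its methyl group and two ring nitrogens, and it is drawn as a stereocentre. C1 bears the ring oxygen and, outside the ring, the amino group with its ethyl and methyl substituents.

Both barriers are electronic energies in the gas phase, counted from the separated molecules, on geometries from B3LYP-D3(BJ)/def2-SVP. -1.6 kcal/mol: by so much this step's barrier moves from M06-2X/def2-TZVP, 11.9 kcal/mol, to ωB97M-V/def2-TZVP, 10.3 kcal/mol. Its class, 36 steps computed alike, has a median of -1.3 kcal/mol for that change, with eight of ten from -1.6 kcal/mol to -0.9 kcal/mol: this step lies at the lower edge of that span. What to allow for on a next step of this class computed alike: 0.4 kcal/mol around the barrier at M06-2X/def2-TZVP with the class's median added, as in eight of ten or more of these steps. For this step too the sum came within the allowance: 10.6 kcal/mol, 0.3 kcal/mol from its barrier at ωB97M-V/def2-TZVP; with nothing added the two barriers lie 1.6 kcal/mol apart; this step is one of the 36 steps counted.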